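`CC(C)(C)c1cc[n:8]cc1.[CH2:3]1[O:6][O:5]1`

Notes to self on this one. N8 is the ring nitrogen of a pyridine; the ring carbon opposite it carries a tert-butyl group, and the two ring carbons next to N8 carry only hydrogen. O6 and O5 sit in a three-membered ring with C3, a methylene carbon, so each oxygen is bonded to the other and to C3.

As drawn, the whole step is `CC(C)(C)c1cc[n:8]cc1.[CH2:3]1[O:6][O:5]1>>CC(C)(C)c1cc[n+:8]([O-:6])cc1.[CH2:3]=[O:5]`.

The step drawn here, read from left to right, is an oxidation of a pyridine at nitrogen to its N-oxide by a dioxirane.

Comparing the two sides, N8-O6 forms, O6-O5 breaks and O6-C3 breaks, so O6 ends up on N8 alone. O5 stays on C3, and O5-C3 rises to a double bond. N8 carries a positive formal charge on the right, O6 a negative one.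

From the structures one would expect the lone pair on N8 to attack O6 along the O6-O5 axis, with O5 as the leaving group. The forecaster reasoned that the charges would develop just as the product needs them, and that this match should keep the barrier down. O6-O5 should respond first, since the lone pair would feed into its antibonding orbital. O6-C3 should give way only later, as the double bond between C3 and O5 developed. The forecaster pictured a path with one transition state and two stages: displacement at O6, then collapse of O6-C3 on the far side. The forecaster expected a central transition state because the attack would fall on a weak bond in a strongly exothermic step.

Now the calculation. What follows is electronic energy at B3LYP-D3(BJ)/def2-SVP in the gas phase, with each barrier counted from the complex of the two partners, wherever nothing else is named. The bond orders are of Wiberg's kind, in the IAO basis.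

Take the three bonds around O6. The point at 1% of the stretch of the path in which the bonds change has an electronic energy at B3LYP-D3(BJ)/def2-SVP in the gas phase of 7.9 kcal/mol above the complex of the two partners, with 2.23 Å for N8-O6 (bond order 0.09), 1.56 Å for O6-O5 (0.88), 1.37 Å for O6-C3 (0.97).

Where does the transition state lie? The transition state is reached at 40% of the stretch of the path in which the bonds change. The blind forecast that the transition state would be central does not hold: judged by how far the bond changes have come at the transition state, 36% on average (under 40% early, over 60% late), the transition state is early; the per cent of the stretch says where it lies on the way, which is another measure.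

The climb to the transition state comes out as a 24.3 kcal/mol barrier at ωB97M-V/def2-TZVP//B3LYP-D3(BJ)/def2-SVP in the gas phase, in electronic energy, above the complex of the two partners. The path itself has a 15.7 kcal/mol barrier at B3LYP-D3(BJ)/def2-SVP in the gas phase, in electronic energy, above the complex of the two partners. The blind forecast of 12.0 kcal/mol for the barrier in electronic energy above the complex of the two partners at B3LYP-D3(BJ)/def2-SVP in the gas phase was 3.7 kcal/mol too low.

And the two breaking bonds, O6-O5 and O6-C3: which moves first? The blind forecast that O6-O5 would change before O6-C3 along the path holds: along the path O6-O5 changes before O6-C3. O6-O5 reaches half of its change at 37% of the stretch of the path in which the bonds change, and O6-C3 reaches half of its change at 63% of that stretch.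

On the shape of the path, the blind forecast that the path would run in two stages does not hold: along the path the bonds change in one stage.

Back to the three bonds around O6, on the far side of the transition state. The point at 97% of the stretch of the path in which the bonds change has an electronic energy at B3LYP-D3(BJ)/def2-SVP in the gas phase of 26.5 kcal/mol below the complex of the two partners, with 1.27 Å for N8-O6 (bond order 1.24), 2.58 Å for O6-O5 (0.05), 2.12 Å for O6-C3 (0.14). At 97% of that stretch the path is not yet at its end: the energy there lies 6.2 kcal/mol above the minimum at the product end of the path. The step has a reaction energy of -32.7 kcal/mol at B3LYP-D3(BJ)/def2-SVP in the gas phase, in electronic energy, between the minima at the two ends of the path.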